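Which bonds change in the step `COC(=O)c1ccc(/[C:6]([CH3:5])=[CH:8]/[CH:9]=[O:7])cc1>>COC(=O)c1ccc([C:6](=[CH2:5])/[CH:8]=[CH:9]\[OH:7])cc1`, and how high is its barrier? The reactant is an enal. C9 is the aldehyde carbon: it bears one hydrogen, is double-bonded to O7 and is joined by a single bond to C8. C8 bears one hydrogen and is double-bonded to C6. C6 carries two substituents, the methyl carbon C5 and a benzene ring, and the ring position para to C6 holds a methyl ester group. C5 bears three hydrogens, and H5 is the one among them that moves. Across the C6-C8 double bond, as drawn, C5 and C9 stand cis. The double bonds C6-C8 and C9-O7 are separated by the single bond C8-C9. H5 thus stands on one end of the chain of C5, C6, C8, C9 and O7, and the carbonyl oxygen O7 closes the other end. No atom carries a formal charge on either side of the reaction.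

As drawn, from left to right, this step is a [1,5] sigmatropic shift of hydrogen from a methyl group, cis to the carbonyl group, to the oxygen of an enone or enal, giving a dienol.

The H5-C5 bond breaks and the new H5-O7 bond forms. C5-C6 rises to a double bond, and C6-C8 drops to a single bond. C8-C9 rises to a double bond, and C9-O7 drops to a single bond. New in the product are a terminal methylene group, with C5 now bearing two hydrogens, and a hydroxyl group, with O7 bearing the former H5. C6 and O7 stand cis across the new C8-C9 double bond.

Both barriers start from the reactant at its lowest located minimum; B3LYP-D3(BJ)/def2-SVP is the level of geometries, harmonic frequencies and energies alike; the gas is ideal, 1 atm, 298.15 K; in this class one molecule passes through the saddle point.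

To the electronic barrier are added the changes in zero-point energy and thermal enthalpy and the entropy term, which is minus the temperature times the change in entropy.

This step's correction, -1.4 kcal/mol, is the barrier in free energy, 25.0 kcal/mol, less the electronic barrier, 26.4 kcal/mol.

A median correction of -1.6 kcal/mol comes from 225 counted steps of the class; the range -2.0 kcal/mol to -1.2 kcal/mol covers four of five; the step told here lies inside that range.

With only the electronic barrier of a further step in hand: take off 1.6 kcal/mol, keep 0.4 kcal/mol as margin; at least four of five counted steps lay inside.

Here: 24.8 kcal/mol with the median correction, 25.0 kcal/mol by the calculation: 0.2 kcal/mol apart, inside the margin.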